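The forecaster reasoned from `FC(F)(F)c1cc(ccc1)OC[C@H]1c2n(CCN1[C@@H](C(NC)=O)c1ccccc1)c(CC)n[c:4]2[Cl:2].[NH2:1]CCC>>C(c1n[c:4]([NH2+:1]CCC)c2[C@@H](N(CCn12)[C@H](c1ccccc1)C(=O)NC)COc1cccc(c1)C(F)(F)F)C.[Cl-:2]` that an ion pair formed with no base present should make the step costly. As drawn, the step is an attack of a neutral amine on a heteroaryl carbon that carries chlorine. N1 is the nitrogen of the propylamine, and C4 is the ring carbon of the substrate that bears Cl2. The C4-N1 bond forms and the C4-Cl2 bond breaks. On the left N1 is neutral; on the right it bears a positive charge and Cl2 stands as chloride. The substrate also carries an ethyl group, a trifluoromethyl aryl ether and an amide.

In the gas phase the forecaster expected only two things to stabilise the separated charges: the attraction within the pair and a contact from an ammonium hydrogen to the departing chloride. The forecaster judged the ring a poor electrophile. Its pyrrole-type nitrogen, the ethyl group and the saturated ring substituents were expected to donate into it. The only real help should come from the adjacent pyridine-type nitrogen. The forecaster mistakenly thought that this nitrogen could take up the negative charge as the amine added; addition at C4 formally puts that charge on the ring-fusion carbon instead. The forecaster judged the trifluoromethyl aryl ether and the amide too remote to act electronically. The forecaster expected no stable adduct in the gas phase and a single concerted event with one barrier. The forecaster pictured a late transition state with the nitrogen nearly bonded to C4 and the carbon-chlorine bond strongly stretched. The forecaster argued that the poor electrophile, the charge separation and the entropy lost in binding the amine would all add to the barrier.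

The origin of both energies and geometries is a neural network potential, OrbMol v2. Gas-phase free energy (298 K and 1 atm, Grimme's treatment of low modes) is meant, counted from the complex of both partners. The step shows a barrier of 45.7 kcal/mol, and the blind forecast of 46.0 kcal/mol for the barrier lay 0.3 kcal/mol too high. The balance of the step is a reaction energy that comes to -13.5 kcal/mol between the two end minima, with the products together as an ion pair. The start is one located arrangement of the partners, in one conformer, which need not be the lowest.

GFN2-xTB gave the Wiberg bond orders and the charges. The transition state carries C4-N1 with a bond order of 0.46 in the transition structure and C4-Cl2 with a bond order of 0.68. The product carries C4-N1 at 1.45 Å at the path's product end. The transition state has C4-N1 measuring 1.82 Å in the transition structure, and the guess of 1.62 Å for C4-N1 proved 0.20 Å too short. Turning to the bond to chlorine, the reactant has a C4-Cl2 separation of 1.72 Å in the path's first minimum. The saddle point has a C4-Cl2 length of 1.98 Å in the transition state, and the forecast of 2.40 Å for C4-Cl2 proved 0.42 Å too long. The potential imitates ωB97M-V with def2-TZVPD. To match DFT on steps of this kind, the energy of the saddle point was lowered by three tenths of a kcal/mol.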